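How far along its path does the saddle point of the step `C[S:8]C.FC(F)(F)[C:9](=[O:7])[O:3][OH:4]>>C[S:8](C)=[O:4].FC(F)(F)[C:9]([OH:7])=[O:3]` lie, and how does that position compare with the other steps of its class?

Two bonds have to be made, S8-O4 and H4-O7, and two have to be broken, O4-H4 and O4-O3. The reactants are dimethyl sulfide, `C[S:8]C`, and trifluoroperacetic acid, `FC(F)(F)[C:9](=[O:7])[O:3][OH:4]`. The products are dimethyl sulfoxide, `C[S:8](C)=[O:4]`, and trifluoroacetic acid, `FC(F)(F)[C:9]([OH:7])=[O:3]`. The step drawn here, read from left to right, is an oxidation of a sulfide or thiophene at sulfur by a peracid.

Take the sulfur partner next. S8 is bonded to two methyl groups and to nothing else, and it bears no formal charge. In the peracid, the chain of reacting atoms runs from C9 through O3 to O4 and ends at H4. C9 carries the trifluoromethyl group, a carbon with three fluorine atoms on it, and is also bonded to O3 by a single bond and to O7 by a double bond. O4 is bonded to O3 and H4, so the oxygen that sulfur receives bears a hydrogen on the left of the reaction and is joined to the second peroxide oxygen.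

The account of the step runs along that chain. S8-O4 forms, and O4-O3 breaks, so O4 passes from the peracid to sulfur, and S8 goes from two bonded neighbours to three. O4-H4 breaks and H4-O7 forms, so the hydrogen passes from O4 to O7, and O4 has S8 as its one partner on the right, by a bond drawn double. C9-O7 drops to a single bond, and O7 becomes the hydroxyl oxygen of the acid. O3-C9 rises to a double bond, so the carbonyl oxygen of the acid is O3, whereas in the peracid it is O7. Every species is drawn neutral. The atoms whose bonds change are S8, O4, O3, C9, O7 and H4, and the trifluoromethyl group and the two methyl groups keep their bonds from left to right.

Counted from the complex of the two partners, the energies are electronic, at B3LYP-D3(BJ)/def2-SVP in the gas phase; how far a bond has come is measured by the share made of its change in Wiberg bond order from end to end of the path. The barrier comes to 9.2 kcal/mol, the reaction energy to -47.9 kcal/mol. The saddle point has S8-O4 at 2.26 Å (bond order 0.37), H4-O7 at 1.83 Å (bond order 0.09), O4-H4 at 0.99 Å (bond order 0.77) and O4-O3 at 1.74 Å (bond order 0.58). The 74 steps of its class, computed alike, have a median of 26% for how far the four forming and breaking bonds have come at the saddle point, and eight of ten lie between 22% and 32%; here it is 19% on the mean: this step lies under the lower end of that span. Up to a reaction energy of -41.7 kcal/mol, their median, these steps make up the more downhill half, with saddle points at a median of 24%; the other half at 28%: in this class the bonds have come less far at the saddle points of the more downhill steps; this step is of the more downhill half. Beside two other classes computed alike, from the most downhill on, each with its median reaction energy and the median of how far the bonds have come at its saddle points: this step's own class, 74 steps: -41.7 kcal/mol, 26%; 75 steps of the kind a transfer of two hydrogens from formic acid to an imine, drawn as one step: -19.4 kcal/mol, 50%; 48 steps of the kind a Nazarov cyclisation: -4.2 kcal/mol, 43%. Eight of ten or more of the steps of this step's class keep within 6 points of its median; allow for as much on a next step of the class; less far the more downhill that next step is. A basis as small as def2-SVP describes oxidised sulfur poorly. For steps of this kind the more reliable ωB97M-V/def2-TZVP puts the reaction energy about 10 kcal/mol lower than B3LYP-D3(BJ)/def2-SVP does, which would make it about -58 kcal/mol for this step. At ωB97M-V/def2-TZVP the median reaction energy for this step's class would be about -52 kcal/mol in place of -41.7 kcal/mol.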